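Two groups stand next to the reacting atoms. In the sulfine `Fc1c(F)c(F)c(/[CH:7]=[S+:9]/[O-:5])c(F)c1F`, C7 carries a pentafluorophenyl ring and one hydrogen and is joined to S9, which bears O5; the formal charges are positive on S9 and negative on O5. In the alkyne `FC(F)(F)[C:4]#[CH:3]`, C4 carries a trifluoromethyl group and C3 carries one hydrogen. The product drawn from these two molecules is `Fc1c(F)c(F)c([C@@H:7]2[S:9][O:5][CH:3]=[C:4]2C(F)(F)F)c(F)c1F`. Two bonds form, C7-C4 and O5-C3, and a ring of five atoms closes: C7, S9, O5, C3 and C4. C7-S9 drops to a single bond, and C4-C3 stands as a double bond in the ring. The carbon with the trifluoromethyl group is now bonded to the carbon with the pentafluorophenyl ring, and the carbon with the hydrogen is bonded to oxygen. The step drawn here, read from left to right, is a 1,3-dipolar cycloaddition of a sulfine (a thiocarbonyl oxide) to an alkyne.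

How high is the saddle point between these two ends? From which starting point is that height counted, and what becomes of the number when the same structures are taken to another level of theory? In what follows, energies are given in electronic energy at ωB97M-V/def2-TZVP//B3LYP-D3(BJ)/def2-SVP in the gas phase, unless something else is named, and a barrier is counted from the separated molecules. For this step the calculation gives a barrier in electronic energy above the separated molecules at ωB97M-V/def2-TZVP//B3LYP-D3(BJ)/def2-SVP in the gas phase that comes to 16.0 kcal/mol.

The separated molecules are one possible zero, and the complex formed by the two partners is another. On that second count the step has a barrier in electronic energy above the complex of the two partners at ωB97M-V/def2-TZVP//B3LYP-D3(BJ)/def2-SVP in the gas phase that comes to 22.3 kcal/mol. How far apart do the two zeros lie? Counted from the complex of the two partners the barrier in electronic energy at B3LYP-D3(BJ)/def2-SVP in the gas phase is 9.4 kcal/mol higher than counted from the separated molecules. Keep basis-set superposition in mind: with a double-zeta basis, partners that sit close use each other's basis functions, so the complex and the saddle point both come out a few kcal/mol too low relative to the separated molecules.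

The next question concerns the level of theory, with the structures held as they are. Keeping the structures of the saddle point and of the minima on both sides as B3LYP-D3(BJ)/def2-SVP gave them, the barrier in electronic energy above the separated molecules in the gas phase is 5.3 kcal/mol at B3LYP-D3(BJ)/def2-SVP, 14.3 kcal/mol at B3LYP/6-31G(d), 17.0 kcal/mol at M06-2X/def2-TZVP, 12.8 kcal/mol at ωB97X-D/6-311+G(d,p) and 16.0 kcal/mol at ωB97M-V/def2-TZVP. Three of these levels also come with a shift of their own against the level of the geometries. The first is this: in electronic energy in the gas phase, the change from B3LYP-D3(BJ)/def2-SVP to B3LYP/6-31G(d)//B3LYP-D3(BJ)/def2-SVP raises the barrier, counted from the separated molecules, by 9.0 kcal/mol. Next, in electronic energy in the gas phase, the change from B3LYP-D3(BJ)/def2-SVP to M06-2X/def2-TZVP//B3LYP-D3(BJ)/def2-SVP raises the barrier, counted from the separated molecules, by 11.7 kcal/mol. Finally, in electronic energy in the gas phase, the change from B3LYP-D3(BJ)/def2-SVP to ωB97X-D/6-311+G(d,p)//B3LYP-D3(BJ)/def2-SVP raises the barrier, counted from the separated molecules, by 7.5 kcal/mol.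

Where does the step lead? The step has a reaction energy in electronic energy between the minima at the two ends of the path at B3LYP-D3(BJ)/def2-SVP in the gas phase that comes to -60.9 kcal/mol. The path shows a reaction energy in electronic energy between the minima at the two ends of the path at ωB97M-V/def2-TZVP//B3LYP-D3(BJ)/def2-SVP in the gas phase that comes to -53.2 kcal/mol.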